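A: Look at the bonds to make and break in `c1cccc(n1)-c1cn2cc(C(=O)N(C[CH:8]=[CH2:2])c3noc[c:6]3)nc2cc1>>c1(-c2ccccn2)ccc2n(c1)cc(n2)C(=O)N1c2[c:6]([CH2:2][CH:8]C1)con2`. C2-C6 forms, and no bond breaks. C2-C8 becomes single.

B: Which atoms carry what?

A: C6 is the radical carbon of the five-membered ring, next to the ring carbon that holds the amide nitrogen. C2 is the terminal methylene of the allyl group on that same nitrogen, and C8 is its neighbour. In the product C8 bears the radical. The amide carbonyl carbon holds the fused ring system with its pyridine substituent.

B: And the class of the step, as drawn?

A: Read left to right, the step is a six-membered ring closure by an aryl radical onto an allyl group.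

B: How far apart are C2 and C6 in the transition structure?

A: The calculation finds C2-C6 of length 2.34 Å in the transition structure, set beside C2-C6 of length 1.50 Å in the path's last minimum.

B: Does C2-C8 there look like the double bond of the reactant or the single bond of the product?

A: Side by side, the optimised structures have C2-C8 at 1.32 Å at the path's start, a C2-C8 distance of 1.35 Å in the transition structure and a C2-C8 distance of 1.49 Å at the path's product end.

B: How high is the barrier, then, and what is the energy balance of the step?

A: For the energies, the scale is gas-phase free energy (298 K, 1 atm, low modes after Grimme), from the minimum at the start of the path. The coordinates and energies were produced by OrbMol v2, a neural network potential. The ring closure has a barrier of 3.9 kcal/mol. A single starting conformer lies behind the barrier.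

B: And the balance?

A: The calculation assigns the step a reaction energy of -42.9 kcal/mol, between the minima at either end. The potential was built to copy ωB97M-V with def2-TZVPD.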